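`COc1cccc([C:7]([S:8][CH2:2][CH:9]=[CH2:3])=[CH2:5])c1`

Notes to self on this step. C7 carries three things: a benzene ring with a methoxy group meta to it, a terminal methylene C5 through a double bond, and the sulfur S8. On the far side of S8 sits an allyl chain: C2, then C9, then the terminal C3, with the double bond between C9 and C3. The reaction as drawn: `COc1cccc([C:7]([S:8][CH2:2][CH:9]=[CH2:3])=[CH2:5])c1>>COc1cccc([C:7](=[S:8])[CH2:5][CH2:3][CH:9]=[CH2:2])c1`. As drawn, from left to right, this step is a Claisen-type [3,3]-sigmatropic rearrangement of an allyl vinyl or allyl aryl ether, sulfide or amine.

Reading the two sides against each other: C5-C3 forms and S8-C2 breaks. C7-S8 rises to a double bond and C2-C9 rises to a double bond. C5-C7 drops to a single bond and C9-C3 drops to a single bond.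

From these structures the forecaster reasoned that a shift through a single cyclic transition state would pass no intermediate, so the path should run in one stage. The forecaster thought that the long, weak bond from sulfur to carbon would loosen readily. It expected the aryl group on C7 to stabilise that carbon as the thiocarbonyl forms. S8-C2 should therefore change before C5-C3. The forecaster judged that the thiocarbonyl compound would gain only weak stabilisation over the vinyl sulfide, so the transition state should sit near the middle of the path. The forecaster reasoned that sulfur would ease the bond cleavage, and it guessed a figure for the barrier on those grounds.

Now the path. In the calculation C5, C7, S8, C2, C9 and C3 form a ring of six atoms at the transition state, chair in shape. The level is B3LYP-D3(BJ)/def2-SVP in the gas phase, the energies are given in electronic energy and a barrier is counted from the minimum at the reactant end of the path, unless something else is named. The bond orders are of Wiberg's kind, in the IAO basis.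

The two bonds to watch are C5-C3 and S8-C2. 3% of the way along the stretch of the path in which the bonds change, the electronic energy at B3LYP-D3(BJ)/def2-SVP in the gas phase lies 6.8 kcal/mol above the minimum at the reactant end of the path; C5-C3 measures 2.74 Å (bond order 0.05), S8-C2 measures 1.90 Å (0.90).

Where does the transition state lie? The transition state lies at 46% of the stretch of the path in which the bonds change. Back to C5-C3 and S8-C2. 46% of the way along the stretch of the path in which the bonds change, the electronic energy at B3LYP-D3(BJ)/def2-SVP in the gas phase lies 19.0 kcal/mol above the minimum at the reactant end of the path; C5-C3 measures 2.10 Å (bond order 0.45), S8-C2 measures 2.28 Å (0.50).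

The path goes on beyond the point at 46% of that stretch: the energy there is still 24.2 kcal/mol above the minimum at the product end of the path. The calculation gives a reaction energy of -5.2 kcal/mol at B3LYP-D3(BJ)/def2-SVP in the gas phase, in electronic energy, between the minima at the two ends of the path.

How high is the climb? The optimised structures give a barrier of 25.8 kcal/mol at ωB97M-V/def2-TZVP//B3LYP-D3(BJ)/def2-SVP in the gas phase, in electronic energy, above the minimum at the reactant end of the path. Beside it stands a barrier of 19.0 kcal/mol at B3LYP-D3(BJ)/def2-SVP in the gas phase, in electronic energy, above the minimum at the reactant end of the path. The blind forecast of 26.0 kcal/mol for the barrier in electronic energy above the minimum at the reactant end of the path at B3LYP-D3(BJ)/def2-SVP in the gas phase came out 7.0 kcal/mol too high.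

Do S8-C2 and C5-C3 change together or one after the other? At the transition state, S8-C2 and C5-C3 are about equally far along. S8-C2 reaches half of its change at 48% of the stretch of the path in which the bonds change, and C5-C3 reaches half of its change at 49% of that stretch. On the sequence of the two bonds, the blind forecast that S8-C2 would change before C5-C3 along the path stays open: the calculation does not settle it.

The blind forecast that the transition state would be central holds: the two forming and breaking bonds have made 47% of their change in bond order at the transition state, on average: by that measure (under 40% early, over 60% late) it is central; where it lies on the way, in per cent of the stretch, is another measure. As for the stages of the path, the blind forecast that the path would run in one stage holds: along the path the bonds change in one stage.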